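Look at the ring of five reacting atoms at the saddle point, the ring in which the bonds change, and keep the reaction as drawn in view: `CC(=O)[C:2]#[N+:7][O-:4].CS[C:3]#[C:1]C>>CS[c:3]1[o:4][n:7][c:2](C(C)=O)[c:1]1C`. As drawn, from left to right, this step is a 1,3-dipolar cycloaddition of a nitrile oxide to an alkyne.

What are the two molecules? The nitrile oxide, `CC(=O)[C:2]#[N+:7][O-:4]`, has a chain of three atoms, C2, N7 and O4. C2 is triple-bonded to N7, and N7 is singly bonded to O4. As drawn, N7 carries a formal positive charge and O4 a formal negative charge. Beyond that chain, C2 bears an acetyl group, attached through its carbonyl carbon. The alkyne, `C[C:1]#[C:3]SC`, has its triple bond between C1 and C3. C1 bears a methyl group. C3 bears a sulfur atom, and that sulfur carries a methyl group of its own.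

Which end of the chain pairs with which end of the triple bond? C2 pairs with C1, the carbon bearing the methyl group, and O4 pairs with C3, the carbon bearing sulfur. Two bonds form: C2-C1 and O4-C3. What becomes of the two triple bonds? C2-N7 drops to a double bond, and C1-C3 drops to a double bond. And the groups outside the chain and the triple bond? The acetyl group, the methyl group on C1 and the sulfur group on C3 keep their bonds as drawn.

The product, `CS[c:3]1[o:4][n:7][c:2](C(C)=O)[c:1]1C`, has a new five-membered ring and carries no formal charges. In that ring, C2 bears the acetyl group, C1 the methyl group and C3 the sulfur group, while N7 and O4 carry no substituent.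

Counted from the separated molecules; in this class two molecules meet at the saddle point; all at B3LYP-D3(BJ)/def2-SVP in the gas phase, the geometries and harmonic frequencies too. Vibrations keep half a quantum each even at absolute zero: the zero-point energy; its change on the way to the saddle point goes into the barrier. A correction of +0.7 kcal/mol leads from 4.6 kcal/mol in electronic energy to 5.3 kcal/mol with zero-point energy. In the 118 reactions counted for this class the median correction is +0.6 kcal/mol, four in five from +0.3 kcal/mol to +1.0 kcal/mol. For a further reaction of the class: its electronic barrier plus 0.6 kcal/mol, margin 0.4 kcal/mol: enough in at least four of five counted reactions. Here: 5.2 kcal/mol by the sum, 5.3 kcal/mol by the calculation: 0.1 kcal/mol apart, inside the margin. This step's electronic barrier is better taken from ωB97M-V/def2-TZVP, which on the same geometries gives 12.5 kcal/mol.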